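`COc1cccc(/[N:5]=[CH:7]/[CH:6]=[CH:2]\[O:3][C:9](C)=O)c1>>COc1cccc([N:5](/[CH:7]=[CH:6]\[CH:2]=[O:3])[C:9](C)=O)c1`

`C[C:9](=O)[O:3]/[CH:2]=[CH:6]\[CH:7]=[N:5]\c1cccc(Cl)c1>>C[C:9](=O)[N:5](c1cccc(Cl)c1)/[CH:7]=[CH:6]\[CH:2]=[O:3]`

Each of the two reactions drawn here, read from left to right, is a 1,5-shift of an acyl group from oxygen to nitrogen.

What stays the same in both reactions is the reacting chain and the acetyl group at its end. In the 3-methoxyphenyl member and in the 3-chlorophenyl member alike, the reactant is an imine that carries an acetoxy-substituted vinyl group on its carbon. N5 is doubly bonded to C7, C7 is singly bonded to C6, C6 is doubly bonded to C2, and C2 is singly bonded to O3, which bears the acetyl carbon C9. The acetyl group passes from O3 to N5: the new bond N5-C9 forms and O3-C9 breaks. Along the chain, C7-C6 rises to a double bond, C2-O3 rises to a double bond, N5-C7 drops to a single bond and C6-C2 drops to a single bond. Each product is an amide in which N5 bears the acetyl group, the aryl ring and C7, and the chain ends in an aldehyde, with C2 as the carbonyl carbon and O3 as its oxygen. The one group that differs is the substituent on the aryl ring: a methoxy group in the 3-methoxyphenyl member, a chlorine atom in the 3-chlorophenyl member. The ring carbon bonded to N5 lies next to a reacting atom; the substituent stands meta to that carbon, on a ring carbon two ring bonds away from it.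

Which barrier is the lower is said only for gaps over 1.0 kcal/mol; a barrier means, for both members, the height above the reactant at its lowest located minimum; the numbers compared are barriers at B3LYP-D3(BJ)/def2-SVP in the gas phase; both kinds of energy are computed on one set of geometries, optimised at B3LYP-D3(BJ)/def2-SVP, with the harmonic frequencies from there; the free energies are for 298.15 K, each molecule taken as an ideal gas at 1 atm.

In electronic energy one finds a barrier of 12.0 kcal/mol for the 3-methoxyphenyl member and of 13.4 kcal/mol for the 3-chlorophenyl member, a gap of 1.4 kcal/mol with the 3-methoxyphenyl member as the lower.

The barriers in free energy are 14.4 kcal/mol for the 3-methoxyphenyl member and 15.6 kcal/mol for the 3-chlorophenyl member: the two lie 1.2 kcal/mol apart, and the 3-methoxyphenyl member has the lower barrier.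

The 3-methoxyphenyl member's barrier moves by +2.4 kcal/mol from electronic energy to free energy, the 3-chlorophenyl member's by +2.2 kcal/mol; the gap between the two, counted as the 3-chlorophenyl member's barrier less the 3-methoxyphenyl member's, changes from +1.4 kcal/mol to +1.2 kcal/mol, by 0.2 kcal/mol.

Over 171 counted pairs, made of 150 reactions of this class, barriers move by 2.2 kcal/mol in the median, gaps by 0.4 kcal/mol, each taken without its sign; in eight of ten pairs the gap moves by 1.0 kcal/mol at most; of the 104 pairs whose gap is called in electronic energy, the order in free energy is the same in 93, the reverse in none and too close to call in 11; this pair is one of those counted.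

If a further pair of this class is in question, the gap in electronic energy stands for the gap in free energy, give or take 1.0 kcal/mol in eight cases of ten; a barrier by itself moves by 2.2 kcal/mol in the median, at least twice as far as a gap (0.4 kcal/mol); none of these numbers says how accurate the harmonic treatment is.

Worked on this pair: a move of 0.2 kcal/mol, within the allowance of 1.0 kcal/mol; and the order stands: the lower barrier is the 3-methoxyphenyl member's in electronic energy and in free energy.

How often such an estimate holds was counted on some computed cases of the class; for further cases it may hold less often.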